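What does the transition state of the step `C[C:3](C)=[O+:2][O-:9].CC[OH:8]>>CC[O:8][C:3](C)(C)[O:2][OH:9]` look like, and what does it cost to reach it?

The forecaster could see the structures, the bonds that change, the level, the medium and what was asked; it could see no number of the calculation. The step drawn here, read from left to right, is a gas-phase addition of the O-H bond of a single water or alcohol molecule across a carbonyl oxide. Partner A is `C[C:3](C)=[O+:2][O-:9]`, which bears O2, C3 and O9, and partner B is `CC[OH:8]`, which bears H8 and O8. As drawn, C3 carries two methyl groups and a double bond to O2, and O2 is joined to O9, which bears the formal negative charge. In the product C3 is bonded to O8 as well, and the former H8 is bonded to O9. Two bonds form, C3-O8 and O9-H8, and one breaks, O8-H8, while C3-O2 drops to a single bond.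

The forecaster reasoned that O8 would attack the electrophilic carbon C3 while H8 would pass to O9. The forecaster judged the step to be strongly exothermic, so the saddle point should sit early. It reasoned that a neutral product would replace a charge-separated arrangement. The forecaster expected H8 to stay mostly on O8 at the saddle point, with O8-H8 only moderately stretched. The forecaster pictured O9-H8 as still well beyond a normal bond but clearly shorter than a mere contact. To the forecaster that asymmetry would mark the saddle point as early. The forecaster expected the two methyl groups on C3 to donate electron density and to raise the barrier. The ethyl group on O8 should help a little. In the complex of the two partners H8 should already point at O9. The barrier counted from that complex should stay low because the proton relay would be so well set up.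

Now the calculation. The saddle point has a single imaginary frequency of 452i cm-1, and the path runs in one stage.

H8 starts on O8, with O8-H8 measuring 0.99 Å at the reactant end of the path. The optimised saddle point has O8-H8 measuring 1.09 Å at the transition state. The forecast of 1.06 Å for O8-H8 is 0.03 Å shorter than the calculated value and counts as a hit. The path ends with the former H8 bonded to O9, and there the structure has O9-H8 measuring 0.98 Å at the product end of the path. The saddle point itself shows O9-H8 measuring 1.42 Å at the transition state. The forecast of 1.45 Å for O9-H8 is 0.03 Å longer than the calculated value and counts as a hit. O9-H8 at the transition state, 1.42 Å, is longer than O8-H8, 1.09 Å. The new bond between O8 and C3 shows C3-O8 measuring 2.02 Å at the transition state, and the path closes with C3-O8 measuring 1.42 Å at the product end of the path.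

Bond orders carry the same question further. The bond orders are of Wiberg's kind, in the IAO basis, at B3LYP-D3(BJ)/def2-SVP. The saddle point carries a C3-O8 bond order of 0.32 at the transition state, an O9-H8 bond order of 0.30 and an O8-H8 bond order of 0.58. Beside them stands a C3-O2 bond order of 1.34. How far along are the bonds? Taking the carbon end, C3-O8 has made 34% of its change in bond order. At H8, O9-H8 has made 25% of its change in bond order, and O8-H8 has made 24% of its change in bond order. For this pair, at the transition state, O9-H8 and O8-H8 are about equally far along, and along the path O9-H8 and O8-H8 change together. The three forming and breaking bonds have made 27% of their change in bond order on average at the transition state. The blind forecast that the transition state would be early holds: the saddle point is early.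

What remains is the cost. For the energies, the level is ωB97M-V/def2-TZVP//B3LYP-D3(BJ)/def2-SVP in the gas phase and the energies are given in electronic energy, unless something else is named; a barrier is counted from the complex of the two partners. Reaching the saddle point takes distortion of both molecules, and the electronic distortion energy of partner A at B3LYP-D3(BJ)/def2-SVP in the gas phase, 18.2 kcal/mol, is larger than that of partner B, 7.3 kcal/mol. The contact of the two partners brings an electronic interaction energy of -33.4 kcal/mol between the two distorted partners at the transition state at B3LYP-D3(BJ)/def2-SVP in the gas phase. As to the frontier orbitals, the gap from the HOMO of partner B to the LUMO of partner A at B3LYP-D3(BJ)/def2-SVP, 5.7 eV, is smaller than the gap from the HOMO of partner A to the LUMO of partner B at B3LYP-D3(BJ)/def2-SVP, 7.3 eV. The whole step has a reaction energy of -31.3 kcal/mol in electronic energy between the minima at the two ends of the path at ωB97M-V/def2-TZVP//B3LYP-D3(BJ)/def2-SVP in the gas phase. For the height of the saddle point, the barrier in electronic energy above the complex of the two partners in the gas phase, always with the saddle point and the minima on both sides as optimised at B3LYP-D3(BJ)/def2-SVP, comes to 8.8 kcal/mol at B3LYP-D3(BJ)/def2-SVP, 7.3 kcal/mol at M06-2X/6-31G(d), 8.5 kcal/mol at M06-2X/def2-TZVP, 8.6 kcal/mol at PBE0-D3(BJ)/def2-TZVP and 8.1 kcal/mol at ωB97M-V/def2-TZVP. The blind forecast of 6.0 kcal/mol for the barrier in electronic energy above the complex of the two partners at ωB97M-V/def2-TZVP//B3LYP-D3(BJ)/def2-SVP in the gas phase lies 2.1 kcal/mol under the calculated value.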